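`c1cc([C:7]([CH:1]=[C:6]=[O:2])=[O:8])ccn1.C[C:10]#[CH:4]>>C[c:10]1[c:6](=[O:2])[cH:1][c:7](-c2ccncc2)[o:8][cH:4]1`

`COC(OC)[C:7](=[O:8])[CH:1]=[C:6]=[O:2].C[C:10]#[CH:4]>>COC(OC)[c:7]1[o:8][cH:4][c:10](C)[c:6](=[O:2])[cH:1]1`

Taken from left to right as drawn, the one reaction is a [4+2] cycloaddition of an alpha-oxoketene with an alkyne to a 4H-pyran-4-one and so is the other.

Both the 4-pyridyl member and the dimethoxymethyl member have the same alkyne on the left-hand side, with a methyl group on C10 and a hydrogen on C4. Both also have the same chain of atoms in the other molecule: C7 carries the ketone oxygen O8 and is joined to C1, and C1 is joined to the ketene carbon C6, which carries O2. On the right-hand side of each member stands a single molecule with a six-membered ring. Its ring atoms are O8, C4, C10, C6, C1 and C7, and O2 stands outside the ring on C6. Two bonds form in both members, O8-C4 and C6-C10, and no pair of bonded atoms comes apart. With the ring drawn with localised double bonds, O8-C7 drops to a single bond, C1-C6 drops to a single bond, and the triple bond C4-C10 becomes a double bond, while C7-C1 rises to a double bond. The one group that is changed stands on C7: a 4-pyridyl ring joined through its carbon opposite the nitrogen in the one member, a dimethoxymethyl group joined through its central carbon in the other. On both sides that group sits on C7, an atom whose bonds change, and C7 is bonded to O8, one end of a new bond.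

Gas phase and electronic energy are common to the four reaction energies; the structures of reactants and products were optimised once, at B3LYP-D3(BJ)/def2-SVP, and both levels use them; a difference of 1.0 kcal/mol or less is too close to call; above that, the lower reaction energy is the more negative or less positive one; right-hand side less left-hand side, taken between the separate, relaxed molecules of the two sides: that is either member's reaction energy.

The 4-pyridyl member has a reaction energy of -56.6 kcal/mol at M06-2X/def2-TZVP, the dimethoxymethyl member one of -55.5 kcal/mol: a difference of 1.1 kcal/mol, and the 4-pyridyl member lies lower.

The 4-pyridyl member's reaction energy at ωB97M-V/def2-TZVP amounts to -56.1 kcal/mol, the dimethoxymethyl member's to -55.3 kcal/mol: a difference of 0.8 kcal/mol, too close to call.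

Run the dimethoxymethyl member's reaction forwards and the 4-pyridyl member's backwards, on paper: the energy of that exchange is the dimethoxymethyl member's reaction energy less the 4-pyridyl member's.

From M06-2X/def2-TZVP to ωB97M-V/def2-TZVP, +0.5 kcal/mol is the shift of the 4-pyridyl member's reaction energy and +0.2 kcal/mol that of the dimethoxymethyl member's; that takes the difference from +1.1 kcal/mol to +0.8 kcal/mol: a change of 0.3 kcal/mol.

For this class the count runs over 333 pairs, which draw on 229 reactions: the median sizes are 0.5 kcal/mol for the shift of a reaction energy and 0.3 kcal/mol for the change of a difference; in eight pairs out of ten the change stays at 0.6 kcal/mol or less; ranking is possible at M06-2X/def2-TZVP for 214 pairs: at ωB97M-V/def2-TZVP the ranking comes out the same in 202, opposite in none, too close to call in 12; this pair was itself counted.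

On a further pair from this class, carry the difference at M06-2X/def2-TZVP over unchanged; eight times out of ten the difference at ωB97M-V/def2-TZVP lies within 0.6 kcal/mol of that; the lower member stays the lower in 202 of 214 pairs that can be ranked; single reaction energies are shifted more, but less than twice as much: 0.5 kcal/mol against 0.3 kcal/mol in the median; the 0.6 kcal/mol reflects how the differences scatter, not how accurate either level is.

The rule, applied to this pair, misses by 0.3 kcal/mol, within the 0.6 kcal/mol allowed; at M06-2X/def2-TZVP the lower reaction energy belongs to the 4-pyridyl member; at ωB97M-V/def2-TZVP the call is too close.

How often such an estimate holds was counted on some computed cases of the class; for further cases it may hold less often.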